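Two acetyl groups stand in this step: `CC(=O)c1ccc(/[CH:6]=[S+:8]/[O-:1])cc1.CC(=O)[C:2]#[CH:5]>>CC(=O)c1ccc([C@@H:6]2[S:8][O:1][CH:5]=[C:2]2C(C)=O)cc1`. One sits para on the benzene ring attached to C6, and that ring, a hydrogen and the double bond to S8 are what C6 carries. S8 bears a positive formal charge and O1, bonded to it, a negative one. The other acetyl group sits directly on C2 of the alkyne, and C5, at the other end of the triple bond, bears a hydrogen.

As drawn, from left to right, this step is a 1,3-dipolar cycloaddition of a sulfine (a thiocarbonyl oxide) to an alkyne.

What has to change? Two bonds form, C6-C2 and O1-C5. C6-S8 drops to a single bond, and C2-C5, a triple bond as drawn, stands as a double bond in the product. Which end of the alkyne meets which atom can be read off the product: C6 is bonded to C2, the carbon with the acetyl group, and O1 to C5, the carbon with the hydrogen. The product has a five-membered ring of C6, S8, O1, C5 and C2. At the saddle point the reacting atoms form a ring of five atoms.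

The saddle point and the minima on both sides were optimised at B3LYP-D3(BJ)/def2-SVP, and each other level in this account is a single point on those geometries. Two things remain open. How high is the barrier, and how far apart do the two sides lie? And is a barrier at one level also the barrier at the next?

What follows is electronic energy at B3LYP-D3(BJ)/def2-SVP in the gas phase wherever nothing else is named, with each barrier counted from the separated molecules. The calculation finds a barrier of 2.3 kcal/mol in electronic energy above the separated molecules at B3LYP-D3(BJ)/def2-SVP in the gas phase. Between the two sides it places a reaction energy of -70.2 kcal/mol in electronic energy between the separate, relaxed molecules of the two sides at B3LYP-D3(BJ)/def2-SVP in the gas phase.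

What happens if the basis set alone is exchanged? The saddle point now stands at a barrier of 10.7 kcal/mol in electronic energy above the separated molecules at B3LYP-D3(BJ)/def2-TZVP//B3LYP-D3(BJ)/def2-SVP in the gas phase. For the two sides there is a reaction energy of -51.4 kcal/mol in electronic energy between the separate, relaxed molecules of the two sides at B3LYP-D3(BJ)/def2-TZVP//B3LYP-D3(BJ)/def2-SVP in the gas phase. Going from B3LYP-D3(BJ)/def2-SVP to B3LYP-D3(BJ)/def2-TZVP//B3LYP-D3(BJ)/def2-SVP, in electronic energy in the gas phase, raises the barrier, counted from the separated molecules, by 8.5 kcal/mol.

And with a different name on both functional and basis set? The saddle point has a barrier of 12.3 kcal/mol in electronic energy above the separated molecules at B3LYP/6-31G(d)//B3LYP-D3(BJ)/def2-SVP in the gas phase. The two sides are separated by a reaction energy of -59.6 kcal/mol in electronic energy between the separate, relaxed molecules of the two sides at B3LYP/6-31G(d)//B3LYP-D3(BJ)/def2-SVP in the gas phase. Going from B3LYP-D3(BJ)/def2-SVP to B3LYP/6-31G(d)//B3LYP-D3(BJ)/def2-SVP, in electronic energy in the gas phase, raises the barrier, counted from the separated molecules, by 10.0 kcal/mol.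

One more question of the same kind remains. The answer for the saddle point is a barrier of 7.7 kcal/mol in electronic energy above the separated molecules at M06-2X/6-311+G(d,p)//B3LYP-D3(BJ)/def2-SVP in the gas phase. For the two sides there is a reaction energy of -68.8 kcal/mol in electronic energy between the separate, relaxed molecules of the two sides at M06-2X/6-311+G(d,p)//B3LYP-D3(BJ)/def2-SVP in the gas phase. Going from B3LYP-D3(BJ)/def2-SVP to M06-2X/6-311+G(d,p)//B3LYP-D3(BJ)/def2-SVP, in electronic energy in the gas phase, raises the barrier, counted from the separated molecules, by 5.4 kcal/mol. Outside that comparison, ωB97M-V/def2-TZVP, which benchmarks usually find more accurate, gives this step a barrier of 13.7 kcal/mol and a reaction energy of -59.4 kcal/mol on the same geometries.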